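Let us start with what stands on the board. One molecule is `N#C[C:4]#[N+:5][O-:8]`: a cyano group sits on C4, C4 is triply bonded to the positively charged N5, and N5 carries the negatively charged O8. The other molecule is `CN(C)/[CH:9]=[CH:6]/C=O`: a dimethylamino group sits on C9, a formyl group sits on C6, and C6 and C9 are joined by a double bond. In the product `CN(C)[C@@H:9]1[O:8][N:5]=[C:4](C#N)[C@H:6]1C=O` we find C4 bonded to C6 and O8 bonded to C9. So two new bonds are needed: C4-C6 forms and O8-C9 forms. We also read from the drawing that C4-N5 drops to a double bond and C6-C9 drops to a single bond. The product ring has five members, with the amino group and the formyl group on neighbouring ring carbons.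

At the saddle point the reacting atoms C4, N5, O8, C9 and C6 form a ring of five atoms, and the carbonyl of the formyl group is s-cis to the reacting C6-C9 double bond. We now need energies, and we fix our convention once: the level is B3LYP-D3(BJ)/def2-SVP in the gas phase and the energies are given in electronic energy, unless something else is named; a barrier is counted from the separated molecules. The saddle point and the minima on both sides were optimised there; each of the other levels is a single point on those structures.

What does a change of level do to the height of this one saddle point? How high does it stand at each level? We leave both open and walk through the levels in turn.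

We begin by keeping the same functional and changing the basis set: going from B3LYP-D3(BJ)/def2-SVP to B3LYP-D3(BJ)/def2-TZVP//B3LYP-D3(BJ)/def2-SVP, in electronic energy in the gas phase, raises the barrier, counted from the separated molecules, by 1.4 kcal/mol. Next we turn to a second family of levels, where going from B3LYP-D3(BJ)/def2-SVP to M06-2X/6-311+G(d,p)//B3LYP-D3(BJ)/def2-SVP, in electronic energy in the gas phase, raises the barrier, counted from the separated molecules, by 3.5 kcal/mol. Staying in that family, we find that going from B3LYP-D3(BJ)/def2-SVP to M06-2X/def2-TZVP//B3LYP-D3(BJ)/def2-SVP, in electronic energy in the gas phase, raises the barrier, counted from the separated molecules, by 6.1 kcal/mol. For the remaining level on our board, going from B3LYP-D3(BJ)/def2-SVP to ωB97M-V/def2-TZVP//B3LYP-D3(BJ)/def2-SVP, in electronic energy in the gas phase, raises the barrier, counted from the separated molecules, by 3.5 kcal/mol.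

Now the heights themselves, in the same order: with the saddle point and the minima on both sides kept as optimised at B3LYP-D3(BJ)/def2-SVP, the barrier in electronic energy above the separated molecules in the gas phase comes to 5.4 kcal/mol at B3LYP-D3(BJ)/def2-SVP, 6.8 kcal/mol at B3LYP-D3(BJ)/def2-TZVP, 8.9 kcal/mol at M06-2X/6-311+G(d,p), 11.5 kcal/mol at M06-2X/def2-TZVP and 8.9 kcal/mol at ωB97M-V/def2-TZVP.

The reaction energies get their own corner of the board. At the geometry's own level the calculation gives a -30.4 kcal/mol reaction energy in electronic energy between the separate, relaxed molecules of the two sides at B3LYP-D3(BJ)/def2-SVP in the gas phase. We then write down a -27.7 kcal/mol reaction energy in electronic energy between the separate, relaxed molecules of the two sides at B3LYP-D3(BJ)/def2-TZVP//B3LYP-D3(BJ)/def2-SVP in the gas phase. Beneath it comes a -41.1 kcal/mol reaction energy in electronic energy between the separate, relaxed molecules of the two sides at M06-2X/6-311+G(d,p)//B3LYP-D3(BJ)/def2-SVP in the gas phase. Then we have a -37.9 kcal/mol reaction energy in electronic energy between the separate, relaxed molecules of the two sides at M06-2X/def2-TZVP//B3LYP-D3(BJ)/def2-SVP in the gas phase. The closing entry is a -43.1 kcal/mol reaction energy in electronic energy between the separate, relaxed molecules of the two sides at ωB97M-V/def2-TZVP//B3LYP-D3(BJ)/def2-SVP in the gas phase.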